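Notes to self on what "the barrier" means, using `CC(C)(C)O[C@H:6]([O:9][CH:1]=[CH2:4])[CH:2]=[CH2:7]>>CC(C)(C)O/[CH:6]=[CH:2]/[CH2:7][CH2:4][CH:1]=[O:9]` as the case.

Start from the drawing of `CC(C)(C)O[C@H:6]([O:9][CH:1]=[CH2:4])[CH:2]=[CH2:7]`. C6 carries two oxygens: the tert-butoxy oxygen and O9. O9 leads on to the vinyl group made of C1 and C4, and C6 also carries a second vinyl group made of C2 and C7. Counting along C4, C1, O9, C6, C2, C7 gives six atoms with a double bond at each end. To reach `CC(C)(C)O/[CH:6]=[CH:2]/[CH2:7][CH2:4][CH:1]=[O:9]`, C4-C7 forms and O9-C6 breaks. C1-O9 rises to a double bond, which gives the aldehyde, and C6-C2 rises to a double bond that keeps the tert-butoxy group on C6. C4-C1 drops to a single bond, and C2-C7 drops to a single bond. In the optimised saddle point the reacting atoms form a ring of six atoms, a chair.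

Questions to keep open. How high is the saddle point? Does the number depend on the kind of energy quoted? Does it depend on the minimum from which I count?

Convention before any number: barriers are counted from the reactant at its lowest located minimum; unless something else is named they are given in electronic energy, in the gas phase, at ωB97M-V/def2-TZVP//B3LYP-D3(BJ)/def2-SVP.

In that convention the calculation finds a 28.2 kcal/mol barrier in electronic energy above the reactant at its lowest located minimum at ωB97M-V/def2-TZVP//B3LYP-D3(BJ)/def2-SVP in the gas phase.

Now the kinds of energy. With the vibrational ground level included, going from electronic energy to electronic energy with zero-point energy at B3LYP-D3(BJ)/def2-SVP in the gas phase lowers the barrier, counted from the reactant at its lowest located minimum, by 1.3 kcal/mol. The enthalpy of activation is the difference in enthalpy between the saddle point and the reactant, thermal contributions included. For this step going from electronic energy to enthalpy at B3LYP-D3(BJ)/def2-SVP in the gas phase lowers the barrier, counted from the reactant at its lowest located minimum, by 1.6 kcal/mol, and the value itself comes out as a 26.6 kcal/mol barrier in enthalpy above the reactant at its lowest located minimum at ωB97M-V/def2-TZVP//B3LYP-D3(BJ)/def2-SVP in the gas phase. Next step on the ladder: going from electronic energy to free energy (harmonic, 1 atm) at B3LYP-D3(BJ)/def2-SVP in the gas phase moves the barrier, counted from the reactant at its lowest located minimum, by 0.4 kcal/mol, which counts as about the same. With the other treatment of the low modes, the computed value is a 27.4 kcal/mol barrier in free energy (low modes after Grimme, 1 atm) above the reactant at its lowest located minimum at ωB97M-V/def2-TZVP//B3LYP-D3(BJ)/def2-SVP in the gas phase.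

Then the starting point of the count. There is one molecule here, yet the path ends on the reactant side in a minimum of its own. Counted from there, the same saddle point stands for a 27.1 kcal/mol barrier in electronic energy above the minimum at the reactant end of the path at ωB97M-V/def2-TZVP//B3LYP-D3(BJ)/def2-SVP in the gas phase.

Remaining item, the standard state: the saddle point then corresponds to a 27.8 kcal/mol barrier in free energy (harmonic, 1 M) above the reactant at its lowest located minimum at ωB97M-V/def2-TZVP//B3LYP-D3(BJ)/def2-SVP in the gas phase.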